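`C[SiH2:2][CH2:7][C@@H:5](c1ccc(C#N)cc1)[F:6]`

A: Start with what is drawn. C5 carries F6 and a benzene ring with a cyano group para to C5, and its neighbour C7 is a methylene carbon bonded to Si2, which also bears a methyl group: `C[SiH2:2][CH2:7][C@@H:5](c1ccc(C#N)cc1)[F:6]>>C[SiH2:2][F:6].N#Cc1ccc([CH:5]=[CH2:7])cc1`.

B: Which bonds have to change?

A: Si2-F6 forms, while Si2-C7 and C5-F6 break, and C7-C5 rises to a double bond. The step drawn here, read from left to right, is a four-centre beta-elimination of a 2-substituted ethylsilane.

B: What would one expect from these structures alone?

A: The forecaster reasoned that silicon on C7 and the ring on C5 would ease the loss of fluoride from C5. It expected silicon to draw F6 toward itself. The forecaster thought Si2-C7 would let go last, with Si2-F6 changing ahead of it.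

B: And the height of the barrier?

A: The forecaster reasoned that fluorine would be a poor leaving group, and it expected help from silicon to temper the barrier. The transition state should sit roughly midway. The forecaster argued that the cyano group would make a full cation at C5 uncomfortable, so no real intermediate should form. The path would then run through one smooth stage.

B: Then let us walk along the path. What are the terms?

A: Charges are IAO charges and bond orders are Wiberg bond orders in the IAO basis. Unless the sentence names something else, read every energy as electronic energy at B3LYP-D3(BJ)/def2-SVP in the gas phase and every barrier as measured from the minimum at the reactant end of the path.

B: Look at Si2 and F6 at the start of the stretch: how far apart are they?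

A: At 3% of the stretch of the path in which the bonds change, the electronic energy at B3LYP-D3(BJ)/def2-SVP in the gas phase is 8.2 kcal/mol above the minimum at the reactant end of the path, with Si2-F6 at 2.50 Å (bond order 0.06), Si2-C7 at 1.91 Å (0.86), C5-F6 at 1.43 Å (0.81).

B: Where does the transition state lie?

A: The transition state lies at 52% of the stretch of the path in which the bonds change. The saddle point carries a barrier that comes to 33.3 kcal/mol in electronic energy above the minimum at the reactant end of the path at ωB97M-V/def2-TZVP//B3LYP-D3(BJ)/def2-SVP in the gas phase. The path itself has a barrier that comes to 34.6 kcal/mol in electronic energy above the minimum at the reactant end of the path at B3LYP-D3(BJ)/def2-SVP in the gas phase. The blind forecast of 29.0 kcal/mol for the barrier in electronic energy above the minimum at the reactant end of the path at B3LYP-D3(BJ)/def2-SVP in the gas phase came out 5.6 kcal/mol too low.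

B: How far have the bonds moved at that saddle point?

A: The blind forecast that the transition state would be central holds: at the transition state the three forming and breaking bonds stand, on average, at 50% of their change in bond order; under 40% counts as early and over 60% as late, so it is central; the per cent of the stretch measures something else, the place on the way.

B: Do the bonds change together or one after the other?

A: The blind forecast that the path would run in one stage holds: along the path the bonds change in one stage. Bond by bond, C5-F6 is half changed at 46% of the stretch of the path in which the bonds change, Si2-F6 is half changed at 50% of that stretch, and Si2-C7 is half changed at 59% of that stretch. At the transition state, C5-F6 is further along than Si2-C7. On the sequence of the two bonds at silicon, the blind forecast that Si2-F6 would change before Si2-C7 along the path has the numbers leaning in its favour: they put Si2-F6 ahead, though not by enough on every measure for a firm call.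

B: Near the close of the stretch, where do Si2, C7 and F6 stand?

A: At 97% of the stretch of the path in which the bonds change, the electronic energy at B3LYP-D3(BJ)/def2-SVP in the gas phase is 6.3 kcal/mol above the minimum at the reactant end of the path, with Si2-F6 at 1.67 Å (bond order 0.66), Si2-C7 at 2.67 Å (0.10), C5-F6 at 2.37 Å (0.02). At 97% of that stretch the path is not yet at its end: the energy there lies 25.8 kcal/mol above the minimum at the product end of the path. The step carries a reaction energy of -19.5 kcal/mol in electronic energy between the minima at the two ends of the path at B3LYP-D3(BJ)/def2-SVP in the gas phase.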